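The starting ketone, `C[C@H]1C=C([Si](C)(C)C)CC1=O`, is a five-membered ring, and its labelled form, `C[Si](C)(C)[C:6]1=[CH:4][C@H:2](C)[C:1](=[O:5])[CH2:7]1`, shows what stands on each reacting atom. The carbonyl carbon C1 carries O5 and is bonded to two ring neighbours, C2 and C7. C2 is a stereocentre that bears a methyl group and one hydrogen, whereas C7 is a methylene carbon with hydrogens alone. The ring double bond joins C4, which bears one hydrogen, to C6, and C6 carries the trimethylsilyl group. C6 is also bonded to C7. C1 is bonded to neither of the two alkene carbons.

The two sides of the reaction show what must change. C2-C1 and C7-C1 break, and C1 and O5 leave as carbon monoxide, `[C-]#[O+]`. The four remaining carbons, C7, C6, C4 and C2, make up an open chain with two double bonds. C2-C4 rises to a double bond, C6-C7 rises to a double bond, C1-O5 rises to a triple bond, and C4-C6 drops to a single bond.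

The fork lies in the geometry of the new double bond between C2 and C4. One path is the E-alkene path, `C[Si](C)(C)[C:6]1=[CH:4][C@H:2](C)[C:1](=[O:5])[CH2:7]1>>C[Si](C)(C)[C:6](/[CH:4]=[CH:2]/C)=[CH2:7].[C-:1]#[O+:5]`, with `C=C(/C=C/C)[Si](C)(C)C` as its diene. The other is the Z-alkene path, `C[Si](C)(C)[C:6]1=[CH:4][C@H:2](C)[C:1](=[O:5])[CH2:7]1>>C[Si](C)(C)[C:6](/[CH:4]=[CH:2]\C)=[CH2:7].[C-:1]#[O+:5]`, with `C=C(/C=C\C)[Si](C)(C)C` as its diene. The starting structure and the bonds that change are the same on both paths, and the two differ in the arrangement of the methyl group about the new double bond.

The forecaster reasoned that the two paths would differ only in the way C2 would rotate as its bond to C1 let go. It reasoned that an outward turn of the methyl group would give the E-alkene and an inward turn the Z-alkene. The forecaster assumed that the same orbitals would reorganise in both transition states. It judged that the choice would rest on the rotating end of the chain. The trimethylsilyl group on C6 was thought to have no differential effect because C6 would not rotate. An inward methyl on C2 should be pushed toward the inward-turning hydrogen on C7 and toward the departing carbon monoxide. An outward methyl should point away from both. The forecaster expected that the E-alkene path would have the lower barrier, and it judged that the inward methyl alone would set the gap.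

The level is ωB97M-V/def2-TZVP//B3LYP-D3(BJ)/def2-SVP in the gas phase and the energies are given in electronic energy, unless something else is named; a barrier is counted from the reactant at its lowest located minimum. On the order of the two barriers, the blind forecast that the E-alkene path would have the lower barrier holds: the barrier in electronic energy above the reactant at its lowest located minimum at ωB97M-V/def2-TZVP//B3LYP-D3(BJ)/def2-SVP in the gas phase on the Z-alkene path, 60.4 kcal/mol, is higher than that on the E-alkene path, 54.5 kcal/mol. The blind forecast of 2.5 kcal/mol for the gap by which the E-alkene path would lie below the other, both barriers taken in electronic energy above the reactant at its lowest located minimum at ωB97M-V/def2-TZVP//B3LYP-D3(BJ)/def2-SVP in the gas phase, came out 3.4 kcal/mol too small. Read as a single difference, the barrier in electronic energy above the reactant at its lowest located minimum at ωB97M-V/def2-TZVP//B3LYP-D3(BJ)/def2-SVP in the gas phase of the E-alkene path lies 5.9 kcal/mol below that of the Z-alkene path. The E-alkene path is favoured over the Z-alkene path, of the paths computed.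

What stands at the close of each path? Each path finishes as a diene plus carbon monoxide, and the reaction energy in electronic energy between the separate, relaxed molecules of the two sides at ωB97M-V/def2-TZVP//B3LYP-D3(BJ)/def2-SVP in the gas phase on the Z-alkene path, 27.6 kcal/mol, is higher than that on the E-alkene path, 25.3 kcal/mol.

The saddle points themselves come next. Bond orders are Wiberg bond orders in the IAO basis, at B3LYP-D3(BJ)/def2-SVP. Where along each path does the saddle point lie? The transition state is central in both paths. Turning to the two breaking bonds and their synchronicity, the two paths are about the same in the mean share of their change in bond order that the two breaking bonds have made, the share of its change in bond order that C2-C1 has made, the share of its change in bond order that C7-C1 has made and the synchronicity, all at the transition state.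

The energies of the method that supplied the geometries give a second reading of the two barriers, and there the barrier in electronic energy above the reactant at its lowest located minimum at B3LYP-D3(BJ)/def2-SVP in the gas phase on the Z-alkene path, 56.8 kcal/mol, is higher than that on the E-alkene path, 51.4 kcal/mol.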